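Two bonds form and two break in `C[Se:6]c1ccoc1.C1CC1[C:1](=[O:2])[O:8][OH:4]>>C[Se@@:6](c1ccoc1)=[O:4].C1CC1[C:1]([OH:2])=[O:8]`: Se6-O4 and H4-O2 form, O4-H4 and O4-O8 break. As drawn, from left to right, this step is an oxidation of a selenide to the selenoxide by a peracid.

The selenide `C[Se:6]c1ccoc1` carries on Se6 a methyl group and a ring of five atoms, one of them oxygen. The peracid `[O:2]=[C:1]([O:8][OH:4])C1CC1` holds a three-membered carbon ring on C1, and C1 also bears O2 as a doubly bonded oxygen and O8 as a singly bonded one. The chain runs from C1 through O8 to O4, and O4 bears H4. In the selenoxide `C[Se@:6](=[O:4])c1ccoc1`, O4 stands on Se6, with the methyl group and the five-membered ring still in place. In the carboxylic acid `[O:8]=[C:1]([OH:2])C1CC1`, the former H4 stands on O2, and O8 is the doubly bonded oxygen on C1. O4 has two neighbours in the peracid, O8 and H4, and one in the selenoxide, Se6. O2 has one neighbour in the peracid, C1, and two in the acid, C1 and the former H4. O8 has two neighbours in the peracid, C1 and O4, and one in the acid, C1. As drawn, O8-C1 gains double-bond character and C1-O2 drops to a single bond. The carbon skeleton of each reactant stands unchanged on both sides of the drawing.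

By bond order is meant the Wiberg bond order in the IAO basis, by charge the IAO charge. Unless the sentence names something else, read every energy as electronic energy at B3LYP-D3(BJ)/def2-SVP in the gas phase and every barrier as measured from the complex of the two partners.

The atoms to look at are Se6, O4 and O8. Once 26% of the stretch of the path in which the bonds change lies behind, the electronic energy at B3LYP-D3(BJ)/def2-SVP in the gas phase has come to 9.9 kcal/mol above the complex of the two partners; Se6-O4 measures 2.42 Å (bond order 0.27), H4-O2 measures 1.74 Å (0.11), O4-H4 measures 1.00 Å (0.75), O4-O8 measures 1.66 Å (0.69).

Where does the transition state lie? 38% of the stretch of the path in which the bonds change lies before the transition state.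

How high does the path go? The calculation gives a 10.7 kcal/mol barrier at B3LYP-D3(BJ)/def2-SVP in the gas phase, in electronic energy, above the complex of the two partners. Beside it stands a 19.6 kcal/mol barrier at ωB97M-V/def2-TZVP//B3LYP-D3(BJ)/def2-SVP in the gas phase, in electronic energy, above the complex of the two partners.

How far have the bonds come at that saddle point? At the transition state the four forming and breaking bonds stand, on average, at 24% of their change in bond order; under 40% counts as early and over 60% as late, so it is early; the per cent of the stretch measures something else, the place on the way.

Which of them stand further along there? Se6-O4 is further along than O4-H4 at the transition state, and O4-O8 is further along than O4-H4 at the transition state.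

Do the bonds change together or one after the other? Along the path O4-O8 changes before O4-H4, and along the path O4-H4 lags behind Se6-O4. For the two bonds at H4, along the path H4-O2 and O4-H4 change together. The path has a single stage.

The atom to look at next is H4, between O4 and O2. Once 73% of the stretch of the path in which the bonds change lies behind, the electronic energy at B3LYP-D3(BJ)/def2-SVP in the gas phase has come to 5.4 kcal/mol above the complex of the two partners; Se6-O4 measures 1.93 Å (bond order 0.78), H4-O2 measures 1.62 Å (0.20), O4-H4 measures 1.05 Å (0.66), O4-O8 measures 2.16 Å (0.19).

The path goes on beyond the point at 73% of that stretch: the energy there is still 38.2 kcal/mol above the minimum at the product end of the path. The step has a reaction energy of -32.8 kcal/mol at B3LYP-D3(BJ)/def2-SVP in the gas phase, in electronic energy, between the minima at the two ends of the path.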